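`C/[CH:3]=[CH:8]/[CH:5]=[CH:6]/C#N.C[CH:7]=[O:4]>>C[C@@H:3]1[CH:8]=[CH:5][C@H:6](C#N)[O:4][C@@H:7]1C`

`C/[CH:3]=[CH:8]/[CH:5]=[CH:6]/C#N.FC(F)(F)[CH:7]=[O:4]>>C[C@H:3]1[CH:8]=[CH:5][C@@H:6](C#N)[O:4][C@H:7]1C(F)(F)F`

As drawn, from left to right, either reaction is a hetero-Diels-Alder reaction of a diene with a heterodienophile.

The methyl member and the trifluoromethyl member share one diene, an open-chain nitrile. Its four diene carbons run C3, C8, C5, C6, with double bonds between C3 and C8 and between C5 and C6; a methyl group sits on C3 and a cyano group on C6. The heterodienophile is an aldehyde whose carbon-oxygen double bond joins C7 and O4, and C7 carries one hydrogen. In both reactions two bonds form, C3-C7 and C6-O4, and no bond breaks. C3-C8, C5-C6 and C7-O4 each drop to a single bond, and C8-C5 rises to a double bond. The one change lies in the aldehyde: the methyl member uses acetaldehyde, with a methyl group on C7, and the trifluoromethyl member uses trifluoroacetaldehyde, with a trifluoromethyl group on C7. This group sits directly on a reacting atom, one that gains a bond. Each product is a six-membered ring of C3, C8, C5, C6, O4 and C7, a dihydropyran with its carbon-carbon double bond between C8 and C5. The ring bears the methyl group on C3, the cyano group on C6 and the varied group on C7.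

At 1.0 kcal/mol or less a gap counts as too close to call; both members' barriers are counted from the separated molecules; all barriers here are electronic energies in the gas phase; no structure is optimised anew for either level: the geometries are those of B3LYP-D3(BJ)/def2-SVP. At B3LYP/def2-SVP the calculation gives 34.1 kcal/mol for the methyl member and 25.0 kcal/mol for the trifluoromethyl member, a gap of 9.1 kcal/mol with the trifluoromethyl member as the lower. The barriers at B3LYP-D3(BJ)/def2-SVP are 25.8 kcal/mol for the methyl member and 16.5 kcal/mol for the trifluoromethyl member: the two lie 9.3 kcal/mol apart, and the trifluoromethyl member has the lower barrier. Set against B3LYP/def2-SVP, B3LYP-D3(BJ)/def2-SVP moves the methyl member's barrier by -8.3 kcal/mol and the trifluoromethyl member's by -8.5 kcal/mol; the gap, the trifluoromethyl member's barrier less the methyl member's, goes from -9.1 kcal/mol to -9.3 kcal/mol: a move of 0.2 kcal/mol. Among 509 counted pairs that 516 reactions of the class form, by size, the median move is 7.2 kcal/mol for a barrier and 0.3 kcal/mol for a gap, and eight gaps of ten move by 0.8 kcal/mol or less; the order that is called at B3LYP/def2-SVP, in 349 pairs, stands at B3LYP-D3(BJ)/def2-SVP in 322, is turned round in 2 and is too close to call in 25; this pair is among those counted. With a further pair of the class in view, the gap at B3LYP-D3(BJ)/def2-SVP is usually found within 0.8 kcal/mol of the gap at B3LYP/def2-SVP; the barriers themselves move at least twice as far: 7.2 kcal/mol in the median against 0.3 kcal/mol; these numbers leave aside how near either level comes to the truth. For this pair the gap's move is 0.2 kcal/mol: within the 0.8 kcal/mol that covers eight cases of ten; the pair's order holds: the trifluoromethyl member has the lower barrier at B3LYP/def2-SVP and at B3LYP-D3(BJ)/def2-SVP.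

How often such an estimate holds was counted on some computed cases of the class; for further cases it may hold less often.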